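What is the barrier of the step `CC(=O)[C:2]1=[C:5](C)[C@@H:3]2CC[C@H:9]1[C:1]2=[O:8]>>CC(=O)[C:2]1=[CH:9]CC[CH:3]=[C:5]1C.[C-:1]#[O+:8]`, and what does its transition state look like?

The forecaster thought that a carbonyl carbon set as a one-atom bridge should be ready to depart as the exceptionally stable carbon monoxide. The step drawn here, read from left to right, is a cheletropic loss of carbon monoxide from a cyclic ketone to a diene.

The reactant `CC(=O)[C:2]1=[C:5](C)[C@@H:3]2CC[C@H:9]1[C:1]2=[O:8]` is a bicycle: a six-membered ring spanned by a one-carbon carbonyl bridge. C1 is that bridge, double-bonded to O8 and single-bonded to C3 and C9. C3 and C9 are the bridgeheads, and each carries one hydrogen. Two routes besides the bridge link them: a saturated two-carbon chain on one side, and on the other C5 and C2, which share the drawn double bond. C3 is bonded to C5 and C9 to C2. The methyl group sits on C5 and the acetyl group on C2.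

The drawing fixes what must change. C3-C1 and C9-C1 break. C1 and O8 leave as `[C-]#[O+]`. C3-C5 and C2-C9 rise to double bonds, and C5-C2 drops to a single bond. The ring that stays behind is the diene `CC(=O)C1=CCCC=C1C`.

The forecaster reasoned that pseudo-symmetry of the bicyclic skeleton would relate C3-C1 and C9-C1 closely. It argued that the two bonds should stretch by the same amount at the transition state. It reasoned that the acetyl group on C2 and the methyl group on C5 would perturb the two bonds almost identically, since both would lie on the alkene and off the bridgeheads. The forecaster guessed that each bond would be only partly broken at that point, with one common length for the pair. The forecaster concluded that a strongly exothermic step should have an early transition state. It argued that a pericyclic, orbital-allowed process should point the same way. The forecaster expected a low barrier for the thermal fragmentation of two carbon-carbon bonds. It expected the acetyl group to stabilise the developing diene a little and so to nudge that barrier down.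

Now the calculation, lengths before energies. The optimised reactant has C3-C1 measuring 1.55 Å at the reactant end of the path and C9-C1 measuring 1.54 Å. The saddle point has C3-C1 measuring 2.20 Å at the transition state: the forecast of 2.15 Å for C3-C1 came out 0.05 Å too short, which counts as a hit. On the other side of C1 it has C9-C1 measuring 2.04 Å: the forecast of 2.15 Å for C9-C1 came out 0.11 Å too long, which counts as a hit. C3-C1 at the transition state, 2.20 Å, is longer than C9-C1, 2.04 Å.

What motion carries the molecule over this saddle point? The transition structure has a single imaginary frequency of 487i cm-1. In that mode, C3-C1 makes up 36% of the stretching of the two breaking bonds in the imaginary mode, and C9-C1 makes up 64% of the stretching of the two breaking bonds in the imaginary mode. The path has a single stage.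

How high is the climb to this saddle point? The level is M06-2X/def2-TZVP//B3LYP-D3(BJ)/def2-SVP in the gas phase and the energies are given in electronic energy, unless something else is named; a barrier is counted from the minimum at the reactant end of the path. On the geometries optimised at B3LYP-D3(BJ)/def2-SVP, the saddle point's and those of the minima on both sides, the barrier in electronic energy above the minimum at the reactant end of the path in the gas phase comes to 35.8 kcal/mol at B3LYP-D3(BJ)/def2-SVP, 32.5 kcal/mol at B3LYP-D3(BJ)/def2-TZVP, 35.7 kcal/mol at M06-2X/6-311+G(d,p), 36.8 kcal/mol at M06-2X/6-31G(d) and 35.5 kcal/mol at M06-2X/def2-TZVP. The blind forecast of 18.0 kcal/mol for the barrier in electronic energy above the minimum at the reactant end of the path at M06-2X/def2-TZVP//B3LYP-D3(BJ)/def2-SVP in the gas phase came out 17.5 kcal/mol too low.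

Bond orders and charges describe the same structure. Bond orders are Wiberg bond orders in the IAO basis and charges are IAO charges, at B3LYP-D3(BJ)/def2-SVP. The two breaking bonds stand at C3-C1 with a bond order of 0.33 at the transition state and C9-C1 with a bond order of 0.43. The bond order of C9-C1 at the transition state, 0.43, is larger than that of C3-C1, 0.33. Around the ring the saddle point has C3-C5 with a bond order of 1.43 at the transition state, C2-C9 with a bond order of 1.32 and C5-C2 with a bond order of 1.29. The departing fragment has C1-O8 with a bond order of 2.24. The departing carbon has 0.40 e on C1 at the reactant end of the path and 0.19 e on C1 at the transition state. One bridgehead has -0.17 e on C3 at the reactant end of the path and -0.13 e on C3 at the transition state. The other has -0.17 e on C9 at the reactant end of the path and -0.09 e on C9 at the transition state.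

How far along the path does this structure lie? C3-C1 has made 64% of its change in bond order, and C9-C1 has made 54% of its change in bond order. The two breaking bonds have made 59% of their change in bond order on average. The blind forecast that the transition state would be early does not hold: this is a central transition state.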